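`C/[CH:8]=[CH:7]/[CH:6]=[CH:3]/Cl.O=C[CH:2]=[CH2:9]`

On seeing the two structures, the forecaster thought of a cycloaddition in which a diene closes onto an alkene in one go. I am writing down its reasoning before any computed value, so that I can later see where each guess came from.

What the drawings give for free: one molecule is a four-carbon diene chain with a chlorine atom on C3 and a methyl group on C8. The other is an alkene, C2 and C9, with an aldehyde group on C2 and nothing but hydrogens on C9. In the product these six carbons make a six-membered ring. C8-C9 forms and C3-C2 forms. C7-C6 rises to a double bond, and the three double bonds of the starting materials are drawn single in the product.

The forecaster reasoned that the aldehyde should make the alkene the electron-poor side. It thought that the methyl group and the chlorine lone pairs would make the diene the richer side, so that some charge would pass from diene to alkene. The forecaster inferred that the two new bonds would therefore close unevenly. It expected C8-C9 to be the shorter of the two at the saddle point, because the largest orbital coefficient of the alkene should sit on its terminal carbon and because C9 carries no substituent. It expected C3-C2 to be the longer one, since that bond would join two substituted carbons. For the barrier, the forecaster judged the diene to be only mildly activated and guessed a height on that footing. It also expected both new bonds to stand well above their product lengths at the saddle point, with the diene only partly distorted, so that the transition state would be early.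

Now the calculation, item by item. Names to begin with: partner A is `C/[CH:8]=[CH:7]/[CH:6]=[CH:3]/Cl`, which bears C3, C6, C7 and C8, and partner B is `[CH2:9]=[CH:2]C=O`, which bears C2 and C9. The reacting atoms form a ring of six atoms at the saddle point, in the endo arrangement, with the aldehyde's carbonyl group s-cis to the reacting double bond beside it.

Geometry comes ahead of energies. The optimised saddle point has C8-C9 measuring 2.06 Å at the transition state. For this bond, the forecast of 2.15 Å for C8-C9 was 0.09 Å too long, which counts as a hit. The other new bond appears as C3-C2 measuring 2.49 Å. The forecast of 2.45 Å for C3-C2 was 0.04 Å too short, which counts as a hit. For reference, the finished ring has C8-C9 measuring 1.55 Å at the product end of the path and C3-C2 measuring 1.53 Å.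

Next question: how far along are the bonds in electronic terms? A note on definitions: the bond orders are of Wiberg's kind, in the IAO basis and the charges are IAO charges, at B3LYP-D3(BJ)/def2-SVP. In the calculation, C8-C9 stands at 46% of its change in bond order at the transition state, and C3-C2 stands at 22% of its change in bond order. Averaged, the two forming bonds have made 34% of their change in bond order on average. Regarding the position of the saddle point on the path, the blind forecast that the transition state would be early holds: this is an early transition state.

A side note on charge flow, for my own bookkeeping: partner A has given up 0.12 e of charge at the transition state, and partner B has taken up 0.12 e of charge at the transition state.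

Finally the energy. Convention for these notes: what follows is enthalpy at ωB97M-V/def2-TZVP on geometries from B3LYP-D3(BJ)/def2-SVP in the gas phase wherever nothing else is named, with each barrier counted from the separated molecules. The overall change is a reaction energy in enthalpy between the separate, relaxed molecules of the two sides at ωB97M-V/def2-TZVP//B3LYP-D3(BJ)/def2-SVP in the gas phase that comes to -40.7 kcal/mol. The climb to the saddle point comes out as a 17.9 kcal/mol barrier in enthalpy above the separated molecules at ωB97M-V/def2-TZVP//B3LYP-D3(BJ)/def2-SVP in the gas phase. On the height of that climb, the blind forecast of 18.5 kcal/mol for the barrier in enthalpy above the separated molecules at ωB97M-V/def2-TZVP//B3LYP-D3(BJ)/def2-SVP in the gas phase was 0.6 kcal/mol too high, which counts as a hit.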